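A: On seeing the structures, the forecaster thought of one skeletal shift in which a small ring would close and the aminooxy group would sit one carbon further on.

B: Let us set the drawn structures side by side. The reactant is `C=[C:3]([O:5]N)[CH:8]=[O:6]`, the product `C=[C:3]1[O:6][CH:8]1[O:5]N`.

A: In the reactant O5 is bonded to C3, and C8 is double-bonded to O6. In the product a ring of three atoms holds C3, O6 and C8, and O5 is bonded to C8. C8-O5 forms, C3-O6 forms, and C3-O5 breaks. The reacting atoms make a ring of four at the saddle point.

B: What did the forecaster make of the energy?

A: The forecaster reasoned that the small ring with its outside double bond would put the product above the reactant. It reasoned that the aminooxy group should leave a vinylic carbon only at a cost, and that the terminal methylene group would keep C3 reluctant to change shape. The forecaster judged that the aldehyde carbon would ease the attack by O5 somewhat. The forecaster concluded that no easy opening would exist, and it guessed its barrier from that.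

B: And the geometry?

A: The forecaster expected the new ring bonds to be largely made at the top, so the transition state should look like the product. It expected the breaking bond to be stretched past its resting length, and it expected the ring-closing bond at C3 to be quite short.

B: Now the saddle point itself. What are the distances?

A: The calculation gives 1.57 Å for C8-O5 and 2.23 Å for C3-O6 and 2.16 Å for C3-O5 at the transition state.

B: For how far each bond has changed we need a definition.

A: Here by bond order is meant the Wiberg bond order in the IAO basis, by charge the IAO charge, at B3LYP-D3(BJ)/def2-SVP on the data set's geometries. On the bond to the aldehyde carbon: C8-O5 has made 67% of its change in bond order at the transition state. On the two bonds at C3: C3-O5 has made 71% of its change in bond order, and C3-O6 has made 23% of its change in bond order.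

B: And the average over the three?

A: By the calculation, the three forming and breaking bonds have made 54% of their change in bond order on average.

B: Where does the charge sit?

A: The calculation finds O6 with a charge of -0.56 e and O5 with a charge of -0.32 e.

B: Then the energies. Whose are they?

A: The saddle point and the energies, at B3LYP-D3/TZVP, come from the RGD1 data set, which assigned the saddle point to this reaction with a trained classifier and reports no path followed from it at a DFT level; ours, on the data set's geometries, are the bond orders and charges, at B3LYP-D3(BJ)/def2-SVP. As a convention, unless something else is named, an energy here is an electronic energy at B3LYP-D3/TZVP in the gas phase, and a barrier is counted from the reactant as the data set optimised it on its own.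

B: How high is the climb?

A: The calculation gives an 82.3 kcal/mol barrier in electronic energy at B3LYP-D3/TZVP in the gas phase (above the reactant as the data set optimised it on its own).

B: And the two sides against each other?

A: The calculation gives a 30.3 kcal/mol reaction energy in electronic energy at B3LYP-D3/TZVP in the gas phase (between the molecules of the two sides, each as the data set optimised it on its own). For the way back it gives a 52.0 kcal/mol reverse barrier in electronic energy at B3LYP-D3/TZVP in the gas phase (above the product as the data set optimised it on its own).

B: Now item by item. The barrier?

A: On the barrier: the blind forecast of 50.0 kcal/mol for the barrier in electronic energy at B3LYP-D3/TZVP in the gas phase (above the reactant as the data set optimised it on its own) was 32.3 kcal/mol too low.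

B: The ring-closing bond?

A: On that distance: the blind forecast of 1.75 Å for C3-O6 at the transition state was 0.48 Å too short.

B: The breaking bond?

A: On that one: the forecast of 1.85 Å for C3-O5 was 0.31 Å too short.

B: And the position of the transition state?

A: On its position: the blind forecast that the transition state would be late does not hold: the transition state is central.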